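`CC(=O)OC[C@@H:9](C)[C:5](=O)[N:6]=[N+:7]=[N-:1]`

At first sight of the structures the forecaster thought of the cost: a strong carbon-carbon bond and a nitrogen-nitrogen double bond would have to weaken before the release of dinitrogen could be felt as a driving force. The forecaster expected that cost to decide the height of the barrier.

What would the saddle point look like? The new C9-N6 bond should be only partly made there. N6-N7 should have stretched from a double bond toward a single bond and beyond. The forecaster reasoned that bond breaking and making would be roughly balanced, and that the leaving pair would not yet be far away. The transition state should therefore sit centrally between reactant and product.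

What do the drawn structures themselves say? In `CC(=O)OC[C@@H:9](C)[C:5](=O)[N:6]=[N+:7]=[N-:1]`, C9 is bonded to C5, a carbonyl carbon, and C5 carries the chain N6, N7, N1. C9 also bears a methyl group, a hydrogen and a methylene joined to the ester group. In `CC(=O)OC[C@@H:9](C)[N:6]=[C:5]=O`, C9 is bonded to N6, and N7 and N1 have left as `[N:7]#[N:1]`. One bond forms and two break: C9-N6 forms, and C9-C5 and N6-N7 break. C5-N6 rises to a double bond and N7-N1 rises to a triple bond. As drawn, from left to right, this step is a Curtius rearrangement.

How high is the climb to the saddle point? For the energies that now enter, barriers are counted from the reactant at its lowest located minimum; unless something else is named they are given in electronic energy, in the gas phase, at B3LYP-D3(BJ)/def2-TZVP//B3LYP-D3(BJ)/def2-SVP. On the geometries optimised at B3LYP-D3(BJ)/def2-SVP, the saddle point's and those of the minima on both sides, the barrier in electronic energy above the reactant at its lowest located minimum in the gas phase comes to 35.4 kcal/mol at B3LYP-D3(BJ)/def2-SVP, 29.8 kcal/mol at B3LYP/6-31G(d), 27.2 kcal/mol at ωB97M-V/def2-TZVP, 32.3 kcal/mol at ωB97X-D/def2-TZVP and 29.6 kcal/mol at B3LYP-D3(BJ)/def2-TZVP. The blind forecast of 27.5 kcal/mol for the barrier in electronic energy above the reactant at its lowest located minimum at B3LYP-D3(BJ)/def2-TZVP//B3LYP-D3(BJ)/def2-SVP in the gas phase lies 2.1 kcal/mol under the calculated value.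

What lies on the far side of the barrier? The calculation sets the whole step at a -50.7 kcal/mol reaction energy in electronic energy between the separate, relaxed molecules of the two sides at B3LYP-D3(BJ)/def2-TZVP//B3LYP-D3(BJ)/def2-SVP in the gas phase.

How long are the changing bonds at the saddle point? For the new bond the optimised structures have C9-N6 at 1.44 Å at the product end of the path and C9-N6 at 2.18 Å at the transition state. The forecast of 2.02 Å for C9-N6 is 0.16 Å shorter than the calculated value. The bond to the departing nitrogen pair is the next to measure. Here the calculation has N6-N7 at 1.24 Å at the reactant end of the path and N6-N7 at 1.81 Å at the transition state. The forecast of 1.55 Å for N6-N7 is 0.26 Å shorter than the calculated value. The carbon-carbon bond that C9 gives up comes with C9-C5 at 1.51 Å at the reactant end of the path and C9-C5 at 1.60 Å at the transition state.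

Where does the charge go? Charges are IAO charges and bond orders are Wiberg bond orders in the IAO basis, at B3LYP-D3(BJ)/def2-SVP. The inner atom of the departing pair carries 0.36 e on N7 at the reactant end of the path and 0.14 e on N7 at the transition state. Its neighbour in the chain carries -0.32 e on N6 at the reactant end of the path and -0.24 e on N6 at the transition state. The migrating carbon has -0.15 e on C9 at the reactant end of the path and -0.10 e on C9 at the transition state. The carbonyl carbon has 0.44 e on C5 at the reactant end of the path and 0.41 e on C5 at the transition state.

How far along has each bond come? The three bonds that form or break stand with a C9-N6 bond order of 0.16, a C9-C5 bond order of 0.76 and an N6-N7 bond order of 0.47. Beside them the other two bonds stand with a C5-N6 bond order of 1.46 and an N7-N1 bond order of 2.88. The bond order of C9-C5 at the transition state, 0.76, is larger than that of N6-N7, 0.47. Set against the way each bond has to go, N6-N7 has covered 68% of the way to its product bond order at the transition state. Of the bonds to C9, C9-C5 has covered 21% of the way to its product bond order, and C9-N6 has covered 15% of the way to its product bond order. Against the forecast of a rough balance, bond breaking, chiefly that of N6-N7, runs ahead of bond making. The three forming and breaking bonds have made 35% of their change in bond order on average. The blind forecast that the transition state would be central does not hold: this is an early transition state.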